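`O=C(c1cccc([C:5]#[N+:4][S-:3])c1)C(F)(F)F.Cl[C:2]#[CH:9]`

Note to self, read the drawing before anything else: an aryl ring sits on C5, a chlorine on C2 and a hydrogen on C9, while N4 has only C5 and S3 as neighbours and S3 has only N4. The whole step as drawn is `O=C(c1cccc([C:5]#[N+:4][S-:3])c1)C(F)(F)F.Cl[C:2]#[CH:9]>>O=C(c1cccc(-[c:5]2[n:4][s:3][c:2](Cl)[cH:9]2)c1)C(F)(F)F`. The step drawn here, read from left to right, is a 1,3-dipolar cycloaddition of a nitrile sulfide to an alkyne.

The left-hand partner `O=C(c1cccc([C:5]#[N+:4][S-:3])c1)C(F)(F)F` is a benzene ring with two substituents meta to each other. One is a trifluoroacetyl group, a ketone carbonyl between the benzene ring and a carbon bearing three fluorines. The other is the three-atom chain C5, N4, S3, drawn with a triple bond C5-N4, a formal plus on N4 and a formal minus on S3. The other partner, `[CH:9]#[C:2]Cl`, is a terminal alkyne of two carbons, C2 and C9, joined by a triple bond. The right-hand side is one molecule, `O=C(c1cccc(-[c:5]2[cH:9][c:2](Cl)[s:3][n:4]2)c1)C(F)(F)F`, with a new five-membered ring of one sulfur, one nitrogen and three carbons. Two bonds form: C5-C9 joins the carbon end of the chain to the hydrogen-bearing alkyne carbon, and S3-C2 joins the sulfur to the chlorine-bearing carbon. No bond is gone outright. C5-N4 and C9-C2, each a triple bond on the left, stand as ring bonds on the right. The formal charges on N4 and S3 are absent on the product side. C9, with its hydrogen, lies between C5 and C2 in the product, and the aryl group and the chlorine stand on ring carbons with that one carbon between them.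

All energies are electronic energies in the gas phase; each reaction energy is taken between the separate, relaxed molecules of the two sides; the two levels differ in how the energy is computed, not in the structures: the geometries are those of B3LYP-D3(BJ)/def2-SVP. For this step the calculation gives a reaction energy of -86.3 kcal/mol at B3LYP-D3(BJ)/def2-SVP and of -84.1 kcal/mol at B3LYP-D3(BJ)/def2-TZVP; the shift is +2.2 kcal/mol. Over 396 counted steps of this class, the median shift is +3.0 kcal/mol, with eight of ten between +1.8 kcal/mol and +4.3 kcal/mol; among those counted, this step lies inside that span. For a further step of this class, add 3.0 kcal/mol to the value at B3LYP-D3(BJ)/def2-SVP, and the result estimates that step's reaction energy at B3LYP-D3(BJ)/def2-TZVP, allowing 1.3 kcal/mol, as far as that span reaches from the median; what the margin covers is the shift's spread among the counted steps, not the error of either level. On this step: -86.3 kcal/mol plus 3.0 kcal/mol gives -83.3 kcal/mol; the value computed at B3LYP-D3(BJ)/def2-TZVP is -84.1 kcal/mol; the two values lie 0.8 kcal/mol apart, inside the margin.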